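One group is all that separates these two cases: the alkene `C/C=C\CC#N` carries a cyanomethyl group where the alkene `C/C=C\C1CCC1` carries a cyclobutyl group. Both meet the same partner, `C#[N+][NH-]`. Draw the cyanomethyl reaction with its labels, `[CH:4]#[N+:9][NH-:6].C/[CH:3]=[CH:2]\CC#N>>C[C@@H:3]1[CH:4]=[N:9][NH:6][C@@H:2]1CC#N`, and put the cyclobutyl reaction next to it, `[CH:4]#[N+:9][NH-:6].C/[CH:3]=[CH:2]\C1CCC1>>C[C@H:3]1[CH:4]=[N:9][NH:6][C@H:2]1C1CCC1`.

Where does the changed group sit? On C2, and you can read off the drawing that C2 is a reacting atom: N6-C2 forms, C4-C3 forms in the same step, C3-C2 drops to a single bond, C4-N9 drops from a triple to a double bond, and a ring of five atoms closes. The group sits directly on an atom that gains a bond. C3 carries a methyl group in both cases. Two questions are open. What does the swap do to the barrier? And which of the two new bonds shows a difference between the members, if either does?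

Energies need a convention. The setting, unless another is named: electronic energy, ωB97M-V/def2-TZVP//B3LYP-D3(BJ)/def2-SVP, the gas phase, with a barrier measured from the separated molecules. For the barrier itself, the calculation tells you that going from the cyanomethyl member to the cyclobutyl member raises the barrier in electronic energy above the separated molecules at ωB97M-V/def2-TZVP//B3LYP-D3(BJ)/def2-SVP in the gas phase by 1.6 kcal/mol, from 7.2 kcal/mol to 8.8 kcal/mol.

Now go to the transition states, and begin at C2, the carbon that bears the group. How long is N6-C2 there? The computed structures show N6-C2 measuring 2.47 Å at the transition state of the cyanomethyl member, beside N6-C2 measuring 2.50 Å at the transition state of the cyclobutyl member. And the bond at the other alkene carbon, C4-C3? C4-C3 at the transition state of the cyclobutyl member, 2.27 Å, is longer than that bond at the transition state of the cyanomethyl member, 2.23 Å.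

How far has each member's bond change got at that point? You need the meaning of bond order for that: the bond orders are of Wiberg's kind, in the IAO basis, at B3LYP-D3(BJ)/def2-SVP. On that measure, the two members are about the same in the mean share of their change in bond order that the two forming bonds have made and the synchronicity, all at the transition state. And where on the path do the two saddle points stand? The transition state is early in both members.

Now go to the other end of the step, the closed ring. The reaction energy in electronic energy between the separate, relaxed molecules of the two sides at ωB97M-V/def2-TZVP//B3LYP-D3(BJ)/def2-SVP in the gas phase for the cyclobutyl member, -68.0 kcal/mol, is higher than that for the cyanomethyl member, -69.1 kcal/mol. Finally, the barriers once again, from the geometry's own method: the barrier in electronic energy above the separated molecules at B3LYP-D3(BJ)/def2-SVP in the gas phase for the cyanomethyl member, 3.3 kcal/mol, is lower than that for the cyclobutyl member, 5.2 kcal/mol.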